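In the step `Clc1ccccc1[C:2]#[N+:6][S-:5].CS[CH:3]=[CH2:8]>>CS[C@H:3]1[C:2](c2ccccc2Cl)=[N:6][S:5][CH2:8]1`, an ortho-chlorophenyl ring sits on C2 and a methylthio group on C3, while C8 is a methylene end. The step drawn here, read from left to right, is a 1,3-dipolar cycloaddition of a nitrile sulfide to an alkene.

One reactant, `[S-:5][N+:6]#[C:2]c1ccccc1Cl`, is the nitrile sulfide: a chain of C2, N6 and S5, drawn with a triple bond between C2 and N6, a formal positive charge on N6 and a formal negative charge on S5. Its chlorine stands on the aryl ring at the position next to the ring carbon that bears C2. The other reactant, `[CH2:8]=[CH:3]SC`, is methyl vinyl sulfide, with C3 and C8 joined by a double bond. The product, `CS[C@@H]1CSN=C1c1ccccc1Cl`, is one molecule containing a five-membered ring of three carbon atoms, one nitrogen atom and one sulfur atom.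

Two bonds are new on the product side: C2-C3 forms between the nitrile carbon and the alkene carbon bearing the methylthio group, and S5-C8 forms between the terminal sulfur and the methylene end. C3-C8 drops to a single bond. C2-N6, a triple bond on the reactant side, is drawn as a double bond on the product side. The formal charges on N6 and S5 are gone from the product as drawn. C3 is a stereocentre in the product, drawn with one defined configuration.

Both reaction energies are differences between the separate, relaxed molecules of the two sides, product side less reactant side; in this class two molecules become one; everything here is at B3LYP-D3(BJ)/def2-SVP in the gas phase, the geometries and harmonic frequencies too. For this step the calculation gives a reaction energy of -42.4 kcal/mol in electronic energy and of -38.9 kcal/mol with zero-point energy: its correction is +3.5 kcal/mol. Zero-point energy is what vibrations hold even at absolute zero; two molecules end as one, so free motion has turned into further vibrations, and the product side holds more zero-point energy. Taking every class together, over 22,029 computed steps in which two molecules become one, none larger than 28 non-hydrogen atoms, the middle one of the corrections is +4.5 kcal/mol; four in five stay between +3.4 kcal/mol and +5.6 kcal/mol; where no class is known, add 4.5 kcal/mol to the electronic reaction energy and keep a margin of 1.1 kcal/mol. That margin comes from the classes counted, most of them cycloadditions, and holds less often outside them. Counting this class alone, 792 steps give a median correction of +3.8 kcal/mol, four in five between +3.3 kcal/mol and +4.6 kcal/mol; the step told here stands inside that range. To estimate the reaction energy with zero-point energy of a further step of this class, add 3.8 kcal/mol to its electronic reaction energy and allow 0.8 kcal/mol, as far as that range reaches from the median; it is the correction's spread that the margin measures: how accurate the reaction energy is at this level is another matter. For this step the coarser estimate is -37.9 kcal/mol, the computed value -38.9 kcal/mol: 1.0 kcal/mol away, inside the coarser rule's margin of 1.1 kcal/mol. The class's rule, worked likewise: -42.4 kcal/mol plus 3.8 kcal/mol gives -38.6 kcal/mol, 0.3 kcal/mol from the computed -38.9 kcal/mol, inside the class's margin of 0.8 kcal/mol; here the class's rule comes nearer. On the same geometries the more reliable ωB97M-V/def2-TZVP gives this step an electronic reaction energy of -49.4 kcal/mol.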